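`COC(=O)[CH:8]=[N+:1]=[N-:5].C[C:9]#[C:6]Br>>COC(=O)[C@@H:8]1[N:1]=[N:5][C:6](Br)=[C:9]1C`

`COc1ccc([CH:8]=[N+:1]=[N-:5])cc1.C[C:9]#[C:6]Br>>COc1ccc([C@@H:8]2[N:1]=[N:5][C:6](Br)=[C:9]2C)cc1`

The pair shown is made of two reactions of a single class: from left to right as drawn, a 1,3-dipolar cycloaddition of a diazo compound to an alkyne each time.

One change separates the two drawings: the group on C8, a methoxycarbonyl group in the methoxycarbonyl member and a 4-methoxyphenyl group in the 4-methoxyphenyl member. In the methoxycarbonyl member, C8 holds the carbonyl carbon of that group; in the 4-methoxyphenyl member, it holds a carbon of the benzene ring, across the ring from the carbon with the methoxy oxygen. Left-hand side, each member: two separate molecules. One is the diazo compound, a chain of C8, N1 and N5, with the group and one hydrogen on C8, a positive formal charge on N1 and a negative one on N5. The other is the alkyne, with a methyl group on C9 and bromine on C6. Right-hand side, each member: one molecule, a five-membered ring of C8, N1, N5, C6 and C9. It has two new bonds that the left-hand side lacks: C8-C9 and N5-C6. No bond is gone outright. C8-N1 drops to a single bond, and C9-C6 is a triple bond on the left and a double bond in the ring. The formal charges on N1 and N5 are gone. The changed group sits directly on C8 on both sides, an atom whose bonds change: on the left the diazo carbon, on the right the ring carbon between N1 and C9.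

Neither the kind of energy nor the medium changes: each number is an electronic reaction energy in the gas phase; right-hand side less left-hand side, taken between the separate, relaxed molecules of the two sides: that is either member's reaction energy; lower means further towards the negative; at 1.0 kcal/mol or less apart, two reaction energies are too close to call; reactants and products keep the structures optimised at B3LYP-D3(BJ)/def2-SVP, at whichever level their energy is computed.

Taken at B3LYP/def2-SVP, the reaction energy is -41.5 kcal/mol in the methoxycarbonyl member's case and -45.3 kcal/mol in the 4-methoxyphenyl member's, so that the 4-methoxyphenyl member lies 3.8 kcal/mol lower.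

The methoxycarbonyl member's reaction energy at B3LYP-D3(BJ)/def2-SVP amounts to -48.8 kcal/mol, the 4-methoxyphenyl member's to -53.7 kcal/mol; the difference comes to 4.9 kcal/mol, and the lower value belongs to the 4-methoxyphenyl member.

The 4-methoxyphenyl member's reaction energy less the methoxycarbonyl member's equals the energy of an exchange on paper, in which the 4-methoxyphenyl member's reaction runs forwards and the methoxycarbonyl member's backwards.

On going from B3LYP/def2-SVP to B3LYP-D3(BJ)/def2-SVP the reaction energy of the methoxycarbonyl member shifts by -7.3 kcal/mol, the one of the 4-methoxyphenyl member by -8.4 kcal/mol; that takes the difference from -3.8 kcal/mol to -4.9 kcal/mol: a change of 1.1 kcal/mol.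

For this class the count runs over 329 pairs, which draw on 315 reactions: by size, reaction energies shift by 6.8 kcal/mol in the median and differences change by 0.7 kcal/mol; eight in ten differences change by no more than 1.7 kcal/mol; 241 pairs can be ranked at B3LYP/def2-SVP, and at B3LYP-D3(BJ)/def2-SVP the ranking is unchanged in 218, reversed in 5 and lost, as too close, in 18; this pair was itself counted.

On a further pair from this class, the difference at B3LYP/def2-SVP is kept as the estimate at B3LYP-D3(BJ)/def2-SVP, with 1.7 kcal/mol either way covering eight cases out of ten; the lower member stays the lower in 218 of 241 pairs that can be ranked; single reaction energies are shifted at least twice as much, 6.8 kcal/mol against 0.7 kcal/mol in the median; whether either level is right in itself, these counts do not say.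

Carried over unchanged, this pair's difference would be off by 1.1 kcal/mol, within the 1.7 kcal/mol allowed; the 4-methoxyphenyl member stays the lower member, at B3LYP/def2-SVP and at B3LYP-D3(BJ)/def2-SVP.

How often such an estimate holds was counted on some computed cases of the class; for further cases it may hold less often.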